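Notes to self, reading the drawing before touching any energy: `C/[N+:7]([CH2-:5])=[CH:3]\C#N.C1CC1[CH:6]=[CH2:4]>>C[N:7]1[CH2:5][C@H:6](C2CC2)[CH2:4][C@@H:3]1C#N`. C3 carries the cyano group and one hydrogen, C5 is a methylene end with the formal negative charge, and N7, bonded to both, holds a methyl group and the formal positive charge. On the alkene, C6 carries the cyclopropyl ring and C4 is the terminal methylene. Two new bonds form, C3-C4 and C5-C6, and C4-C6 and C3-N7 each drop to a single bond. C3, N7, C5, C6 and C4 then make up a ring of five atoms, so the product has the methyl group on N7, the cyano group on C3 and the cyclopropyl ring on C6, with C4 between those two carbons. The cyano group and the cyclopropyl ring change no bond in the drawing.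

As drawn, from left to right, this step is a 1,3-dipolar cycloaddition of an azomethine ylide to an alkene.

The saddle point of this step has the endo shape, the reference group being the cyclopropyl ring. It was optimised at B3LYP-D3(BJ)/def2-SVP, as were the minima on both sides, and every other level here is a single point on those geometries. What to pin down: how far does the barrier shift at each of the other levels? How high is it at each one? And what happens to the count when it starts from the complex of the partners?

Barriers are counted from the separated molecules; unless something else is named they are given in electronic energy, in the gas phase, at B3LYP-D3(BJ)/def2-SVP.

The shifts come first. Set against B3LYP-D3(BJ)/def2-SVP, PBE0-D3(BJ)/def2-TZVP//B3LYP-D3(BJ)/def2-SVP raises the barrier, counted from the separated molecules, by 1.1 kcal/mol, both in electronic energy in the gas phase. For the other single point, set against B3LYP-D3(BJ)/def2-SVP, ωB97M-V/def2-TZVP//B3LYP-D3(BJ)/def2-SVP raises the barrier, counted from the separated molecules, by 2.9 kcal/mol, both in electronic energy in the gas phase.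

Now the barriers themselves, beginning at the level of the geometry. The barrier in electronic energy above the separated molecules in the gas phase, always with the saddle point and the minima on both sides as optimised at B3LYP-D3(BJ)/def2-SVP, comes to 0.7 kcal/mol at B3LYP-D3(BJ)/def2-SVP, 1.8 kcal/mol at PBE0-D3(BJ)/def2-TZVP and 3.6 kcal/mol at ωB97M-V/def2-TZVP.

The other starting point is the complex of the two partners. From there the calculation finds a barrier of 6.7 kcal/mol in electronic energy above the complex of the two partners at B3LYP-D3(BJ)/def2-SVP in the gas phase. The single point in the same order of levels has a barrier of 6.4 kcal/mol in electronic energy above the complex of the two partners at PBE0-D3(BJ)/def2-TZVP//B3LYP-D3(BJ)/def2-SVP in the gas phase. How wide is the gap between the two starting points at the level of the geometry? Counted from the complex of the two partners the barrier in electronic energy at B3LYP-D3(BJ)/def2-SVP in the gas phase is 6.0 kcal/mol higher than counted from the separated molecules. The depth of the complex is no sharp number here: in a double-zeta basis close partners borrow each other's basis functions, and that lowers both the complex and the transition state by a few kcal/mol against the separated molecules.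

Last, the whole step, from the two reactants to the ring product. The computed value to start from is a -57.1 kcal/mol reaction energy in electronic energy between the separate, relaxed molecules of the two sides at B3LYP-D3(BJ)/def2-SVP in the gas phase. Next in the same order stands a -62.3 kcal/mol reaction energy in electronic energy between the separate, relaxed molecules of the two sides at PBE0-D3(BJ)/def2-TZVP//B3LYP-D3(BJ)/def2-SVP in the gas phase. The remaining single point brings a -64.9 kcal/mol reaction energy in electronic energy between the separate, relaxed molecules of the two sides at ωB97M-V/def2-TZVP//B3LYP-D3(BJ)/def2-SVP in the gas phase.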